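Start with the groups on the reacting atoms in `CC(=O)OC[CH:6](COC(C)=O)[S:9][S@@:8](C)=[O:4]>>CC(=O)OC[C:6](COC(C)=O)=[S:9].C[S:8][OH:4]`. C6 carries H6, S9 and two identical arms, each a methylene group bonded through oxygen to an acetyl group. S8 carries a methyl group, O4 and S9.

As drawn, from left to right, this step is a syn elimination of a thiosulfinate over five centres, giving a thiocarbonyl compound and a sulfenic acid.

The left side is one molecule, the thiosulfinate `CC(=O)OC[CH:6](COC(C)=O)[S:9][S@@:8](C)=[O:4]`. A sulfur-sulfur link joins S9 to S8, S8 has a double bond to O4, and the one stereo mark in the drawing stands at S8. The right side is two molecules. The thiocarbonyl compound `CC(=O)OC[C:6](=[S:9])COC(C)=O` is a thioketone: C6 is bonded to carbon on both sides and to S9. The sulfenic acid `C[S:8][OH:4]` has the methyl group and O4 on S8, with the former H6 on O4.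

New on the product side is H6-O4, the one bond that forms. Gone are H6-C6 and S9-S8, the two bonds that break: H6 passes from C6 to O4, and S8 leaves with its methyl group and O4. C6-S9 rises to a double bond, and S8-O4 drops to a single bond. At the transition state the reacting atoms C6, S9, S8, O4 and H6 form a ring of five atoms.

Counting neighbours atom by atom: C6 has four on the left and three on the right. S9 has two on the left and one on the right. S8 has three on the left and two on the right. O4 has one on the left and two on the right.

The two levels differ in how the energy is computed, not in the structures: the geometries are those of B3LYP-D3(BJ)/def2-SVP; each reaction energy is taken between the separate, relaxed molecules of the two sides; the comparison is of electronic energies in the gas phase.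

The reaction energy of this step is 16.8 kcal/mol at B3LYP-D3(BJ)/def2-SVP, 21.4 kcal/mol at B3LYP-D3(BJ)/def2-TZVP; that is a shift of +4.6 kcal/mol.

Within the class, over 83 counted steps, the same change of level shifts the reaction energy by +7.1 kcal/mol in the median, by +5.6 kcal/mol to +8.2 kcal/mol in eight of ten; among those counted, this step lies under that span.

As to a further step of the class, add 7.1 kcal/mol to its reaction energy at B3LYP-D3(BJ)/def2-SVP to estimate the one at B3LYP-D3(BJ)/def2-TZVP, give or take 1.5 kcal/mol, that span's farthest reach from its median; the margin tells how well the one level can stand in for the other in this class, not how accurate either is.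

This step by the rule: 16.8 kcal/mol plus 7.1 kcal/mol comes to 23.9 kcal/mol, where B3LYP-D3(BJ)/def2-TZVP gives 21.4 kcal/mol, a gap of 2.5 kcal/mol, outside the margin.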